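How far does the barrier of this step differ from one level of theory to the next?

Let us start with the drawing, since everything else hangs on it: `FC(F)(F)[C:2]#[N+:4][S-:9].FC(F)(F)[C:1]#[CH:6]>>FC(F)(F)[c:2]1[n:4][s:9][cH:6][c:1]1C(F)(F)F`. On the left, C2 carries a trifluoromethyl group and is bonded to N4, and N4 is bonded to the sulfur atom S9. In the second molecule, C1 carries another trifluoromethyl group, and C6 carries a hydrogen. On the right, the two trifluoromethyl groups stand on the neighbouring ring atoms C2 and C1, and C6 still has its hydrogen. Two bonds form, C2-C1 and S9-C6, and they close a ring of five atoms.

As drawn, from left to right, this step is a 1,3-dipolar cycloaddition of a nitrile sulfide to an alkyne.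

The saddle point of this step and the minima on both sides were optimised at B3LYP-D3(BJ)/def2-SVP, and every other level here is a single point on those geometries. That leaves three questions. How high is the barrier at each level? How much energy lies between the two sides? How large is each shift against the geometry's own level?

One convention comes first: energies are given in electronic energy at B3LYP-D3(BJ)/def2-SVP in the gas phase, unless something else is named, and a barrier is counted from the separated molecules.

Begin where the geometries were found: the calculation arrives at a barrier of 2.0 kcal/mol in electronic energy above the separated molecules at B3LYP-D3(BJ)/def2-SVP in the gas phase. The next single point yields a barrier of 8.4 kcal/mol in electronic energy above the separated molecules at B3LYP/def2-SVP//B3LYP-D3(BJ)/def2-SVP in the gas phase. A third entry for this basis set is a barrier of 5.4 kcal/mol in electronic energy above the separated molecules at ωB97X-D/def2-SVP//B3LYP-D3(BJ)/def2-SVP in the gas phase. Turning to the other basis set, we meet a barrier of 7.8 kcal/mol in electronic energy above the separated molecules at B3LYP/6-31G(d)//B3LYP-D3(BJ)/def2-SVP in the gas phase. The last single point comes to a barrier of 1.4 kcal/mol in electronic energy above the separated molecules at B3LYP-D3(BJ)/6-31G(d)//B3LYP-D3(BJ)/def2-SVP in the gas phase. That same single point also carries a barrier of 7.5 kcal/mol in electronic energy above the complex of the two partners at B3LYP-D3(BJ)/6-31G(d)//B3LYP-D3(BJ)/def2-SVP in the gas phase. One caution: in a basis of this size each partner borrows the other's basis functions once the two are close, which lowers the complex and the transition state by a few kcal/mol against the separated molecules (basis-set superposition).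

Now the two ends of the step. The geometry's own level shows a -94.3 kcal/mol reaction energy in electronic energy between the separate, relaxed molecules of the two sides at B3LYP-D3(BJ)/def2-SVP in the gas phase. Next in line stands a -87.3 kcal/mol reaction energy in electronic energy between the separate, relaxed molecules of the two sides at B3LYP/def2-SVP//B3LYP-D3(BJ)/def2-SVP in the gas phase. Then comes a -101.4 kcal/mol reaction energy in electronic energy between the separate, relaxed molecules of the two sides at ωB97X-D/def2-SVP//B3LYP-D3(BJ)/def2-SVP in the gas phase. The other basis set brings a -88.7 kcal/mol reaction energy in electronic energy between the separate, relaxed molecules of the two sides at B3LYP/6-31G(d)//B3LYP-D3(BJ)/def2-SVP in the gas phase. The final entry is a -95.7 kcal/mol reaction energy in electronic energy between the separate, relaxed molecules of the two sides at B3LYP-D3(BJ)/6-31G(d)//B3LYP-D3(BJ)/def2-SVP in the gas phase.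

What remains is your question itself, taken level by level in the same order. To begin, going from B3LYP-D3(BJ)/def2-SVP to B3LYP/def2-SVP//B3LYP-D3(BJ)/def2-SVP, in electronic energy in the gas phase, raises the barrier, counted from the separated molecules, by 6.4 kcal/mol. Next, going from B3LYP-D3(BJ)/def2-SVP to ωB97X-D/def2-SVP//B3LYP-D3(BJ)/def2-SVP, in electronic energy in the gas phase, raises the barrier, counted from the separated molecules, by 3.4 kcal/mol. On the other basis set, going from B3LYP-D3(BJ)/def2-SVP to B3LYP/6-31G(d)//B3LYP-D3(BJ)/def2-SVP, in electronic energy in the gas phase, raises the barrier, counted from the separated molecules, by 5.8 kcal/mol (this shift includes the effect of dropping the dispersion correction). Finally, going from B3LYP-D3(BJ)/def2-SVP to B3LYP-D3(BJ)/6-31G(d)//B3LYP-D3(BJ)/def2-SVP, in electronic energy in the gas phase, moves the barrier, counted from the separated molecules, by 0.6 kcal/mol, which counts as about the same.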